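Four bonds to make or break in `C=C1O[CH:4]1[OH:3].O=[C:5]=[NH:2]>>C=C1O[C:4]1=[O:3].O=[CH:5][NH2:2]`: C5-H4 and N2-H3 have to be made, C4-H4 and O3-H3 have to be broken. The class of this step gathers steps that start from two molecules, drawn from a public data set and recomputed alike, in each of which, as here, a carbon-hydrogen bond forms, a hydrogen-nitrogen bond forms, a carbon-hydrogen bond breaks, a hydrogen-oxygen bond breaks, a carbon-oxygen single bond becomes a double bond and a carbon-nitrogen double bond becomes a single bond. Of a structure only the changing bonds, and which of them have an atom in common, decide on membership; 8 non-hydrogen atoms is the largest member's size.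

What are you looking at on the left? One reactant is a three-membered ring of two carbons and one oxygen. One of its carbons carries a methylene end through a double bond. The other ring carbon is C4, and besides its two ring neighbours it bears H4 and the hydroxy oxygen O3, which in turn bears H3. The second reactant is isocyanic acid: C5 stands between N2 and an oxygen, doubly bonded to each, and N2 carries a hydrogen of its own. Where do the two named hydrogens go? H4 passes from C4 to C5, and H3 passes from O3 to N2. C4-O3 rises to a double bond, and C5-N2 drops to a single bond. At the saddle point the reacting atoms form a ring of six atoms: C4, H4, C5, N2, H3 and O3. And what is new on the right? C4 is now a carbonyl carbon in its ring, and the second product is formamide, with the former H4 on C5 and two hydrogens on N2.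

Barriers from the separated molecules, in electronic energy, in the gas phase, on geometries optimised at B3LYP-D3(BJ)/def2-SVP. 35.5 kcal/mol at B3LYP/def2-SVP, 32.4 kcal/mol at B3LYP-D3(BJ)/def2-SVP: this step's barrier moves by -3.1 kcal/mol between the two. Eight of ten of the 31 steps of its class computed alike show a move between -5.7 kcal/mol and -3.8 kcal/mol, with a median of -4.7 kcal/mol: this step lies over the upper end of that span. For a next step of this class computed alike, add the class's median to its barrier at B3LYP/def2-SVP and allow 1.0 kcal/mol either way for the barrier at B3LYP-D3(BJ)/def2-SVP: in the class itself that held for eight of ten or more of the steps. With nothing added this step's barriers at B3LYP/def2-SVP and at B3LYP-D3(BJ)/def2-SVP lie 3.1 kcal/mol apart; the sum with the median, 30.8 kcal/mol, is 1.6 kcal/mol off, outside the allowance. The 31 steps counted include this step. On the same geometries the more reliable ωB97M-V/def2-TZVP gives this step a barrier of 43.6 kcal/mol.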